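Question: what happens, bond by bond, along the path of `Fc1cccc([N:8]=[N+:5]=[N-:3])c1.C[Se][CH:9]=[CH2:4]>>C[Se][C@@H:9]1[N:8](c2cccc(F)c2)[N:5]=[N:3][CH2:4]1`, and where on that path does the transition state lie?

At the reactant end stand the two partners, the azide `Fc1cccc([N:8]=[N+:5]=[N-:3])c1` and the alkene `C[Se][CH:9]=[CH2:4]`. As drawn, from left to right, this step is a 1,3-dipolar cycloaddition of an azide to an alkene. The azide is a chain of three nitrogen atoms. N8 carries the benzene ring with its fluorine atom, N5 in the middle bears a formal positive charge, and the terminal N3 bears a formal negative charge. N8 is double-bonded to N5, and N5 is double-bonded to N3. In the alkene, C9 carries the selenium atom with its methyl group, and C4 is the methylene end, double-bonded to C9.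

Now read the product `C[Se][C@@H:9]1[N:8](c2cccc(F)c2)[N:5]=[N:3][CH2:4]1`. N8 is bonded to C9 and N3 is bonded to C4, so two bonds form, N8-C9 and N3-C4. The atoms N8, N5, N3, C4 and C9 make up a five-membered ring, and the formal charges of the azide are gone. N8-N5 drops to a single bond, and C9-C4 drops to a single bond. N5 and N3 are joined by a double bond as drawn. C9 now carries hydrogen, selenium, N8 and C4, and it is drawn as a stereocentre.

For the numbers that come, unless something else is named, an energy here is an electronic energy at B3LYP-D3(BJ)/def2-SVP in the gas phase and a barrier is counted from the complex of the two partners. The charges are IAO charges and the bond orders are of Wiberg's kind, in the IAO basis.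

Look at the pairs N8 with C9 and N3 with C4: at 3% of the stretch of the path in which the bonds change, the electronic energy at B3LYP-D3(BJ)/def2-SVP in the gas phase is 10.9 kcal/mol above the complex of the two partners, with N8-C9 at 2.60 Å (bond order 0.05), N3-C4 at 2.53 Å (0.07).

Where does the transition state lie? The transition state comes at 40% of the stretch of the path in which the bonds change.

How high does it stand? The calculation gives a barrier of 20.0 kcal/mol at B3LYP-D3(BJ)/def2-SVP in the gas phase, in electronic energy, above the complex of the two partners. Beside it stands a barrier of 24.9 kcal/mol at ωB97M-V/def2-TZVP//B3LYP-D3(BJ)/def2-SVP in the gas phase, in electronic energy, above the complex of the two partners.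

How far have the two forming bonds come at that saddle point? At the transition state the two forming bonds stand, on average, at 35% of their change in bond order; under 40% counts as early and over 60% as late, so it is early; the per cent of the stretch measures something else, the place on the way.

Which of N8-C9 and N3-C4 has come further there? At the transition state, N3-C4 is further along than N8-C9.

Do the two bonds change together or one after the other? Along the path N3-C4 changes before N8-C9. The place of each bond on the way is this: N3-C4 is half changed at 45% of the stretch of the path in which the bonds change, and N8-C9 is half changed at 62% of that stretch. The path runs in one stage.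

Look again at N8-C9 and N3-C4, now on the far side of the saddle point: at 75% of the stretch of the path in which the bonds change, the electronic energy at B3LYP-D3(BJ)/def2-SVP in the gas phase is 4.7 kcal/mol above the complex of the two partners, with N8-C9 at 1.93 Å (bond order 0.63), N3-C4 at 1.59 Å (0.90).

At 75% of that stretch the path is not yet at its end: the energy there lies 27.3 kcal/mol above the minimum at the product end of the path. The step has a -22.6 kcal/mol reaction energy at B3LYP-D3(BJ)/def2-SVP in the gas phase, in electronic energy, between the minima at the two ends of the path.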